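Given the reaction `C[CH:8]=[N+:4]=[N-:6].C[C:3](C)=[CH:5]C=O>>C[C@H:8]1[N:4]=[N:6][C:3](C)(C)[C@@H:5]1C=O`, state which bonds change in this step and how high its barrier stands.

The bonds change in a ring of five atoms at the saddle point: C8, N4, N6, C3 and C5. Three of these atoms come from `C[CH:8]=[N+:4]=[N-:6]`: C8, the carbon that carries one methyl group and one hydrogen, then N4, the middle nitrogen with the formal positive charge, then N6, the terminal nitrogen with the formal negative charge. The other two come from `C[C:3](C)=[CH:5]C=O`: C3, the alkene carbon that carries two methyl groups, and C5, the alkene carbon that carries one hydrogen and the aldehyde group.

The two ends of the three-atom chain meet the two ends of the carbon-carbon double bond: C8 goes to C5, and N6 goes to C3. C8-C5 is a new bond and N6-C3 is a new bond, both in the same step. C8-N4 drops to a single bond, and C5-C3 drops to a single bond. N4-N6 is drawn as a double bond on both sides of the arrow. The formal charges on N4 and N6 are gone in the product as drawn.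

The product `C[C@H:8]1[N:4]=[N:6][C:3](C)(C)[C@@H:5]1C=O` holds a ring that runs C8, N4, N6, C3, C5 and back to C8. In it, C3 bears two methyl groups, C5 bears the aldehyde group and a hydrogen, and C8 bears its methyl group and a hydrogen. The carbon-oxygen double bond of the aldehyde group is drawn in the same form on both sides. C8 and C5 appear as stereocentres in the product as drawn. The calculation describes the aldehyde's carbonyl group as s-trans to the reacting C5-C3 double bond at the transition state.

Each number in a solvent rests on single points at the gas-phase geometries, in electronic energy at B3LYP-D3(BJ)/def2-SVP, and is set against the gas phase; the barrier is counted from the complex of the two partners; up to 0.5 kcal/mol counts as about the same.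

For this step the calculation gives a barrier of 16.8 kcal/mol in the gas phase.

In the conductor-like model acetonitrile lowers the barrier by 0.7 kcal/mol and toluene lowers it by 0.4 kcal/mol: the second counts as about the same as in the gas phase.

In SMD acetonitrile lowers the barrier by 0.7 kcal/mol and toluene lowers it by 0.2 kcal/mol: the second counts as about the same as in the gas phase.

For each solvent the two continuum models, the conductor-like one and SMD, give barriers within 0.5 kcal/mol of each other.

By charge is meant the IAO charge.

The labelled atoms are, as drawn, C8, N4 and N6 of `C[CH:8]=[N+:4]=[N-:6]` and C3 and C5 of `C[C:3](C)=[CH:5]C=O`: C8-C5 and N6-C3 form, and C8-N4 and C5-C3 drop to single bonds.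

At the transition state the labelled atoms bear 0.35 e less charge, signs aside, than at the reactant end of the path.

Of every 100 steps computed alike whose labelled atoms bear over 0.10 e less charge, signs aside, at the transition state, acetonitrile in the conductor-like model lowers the barrier in 31, leaves it about the same in 36 and raises it in 33: this step is one of the 31 with the lower barrier; in SMD acetonitrile lowers this step's barrier.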